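The bonds to be made in `CO[c:8]1[cH:1][cH:2]o[cH:7]1.Fc1c(F)c(F)c(C[CH:6]=[O:3])c(F)c1F>>CO[C:8]1=[CH:1][C@H:2]2O[C@@H:7]1[C@@H:6](Cc1c(F)c(F)c(F)c(F)c1F)[O:3]2` are C7-C6 and C2-O3. As drawn, no bond is lost outright. In the furan `CO[c:8]1[cH:1][cH:2]o[cH:7]1`, C2 and C7 are the two carbons bonded to the ring oxygen, and the methoxy group stands on C8. In the aldehyde `[O:3]=[CH:6]Cc1c(F)c(F)c(F)c(F)c1F`, C6 carries O3 and a methylene group that links it to the pentafluorophenyl ring. C7 takes up C6, and C2 takes up O3. The carbonyl bond C6-O3 drops to a single bond, C7-C8 and C1-C2 drop to single bonds, and C8-C1 rises to a double bond. The five-membered ring of the furan remains in the product, and C6 and O3 span C7 and C2 across it.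

The step drawn here, read from left to right, is a hetero-Diels-Alder reaction of a diene with a heterodienophile.

The saddle point and the minima on both sides were optimised at B3LYP-D3(BJ)/def2-SVP, and every other level here is a single point on those geometries. At the saddle point the reacting atoms form a ring of six atoms, and the transition state is endo. How high does the barrier stand at the level of the geometries? What do the two single-point levels give for this saddle point, and for the energy between the two sides? How far does each of those barriers lie from the first value?

Unless something else is named, barriers are counted from the separated molecules and given in electronic energy, in the gas phase, at B3LYP-D3(BJ)/def2-SVP. The starting value is a barrier of 14.7 kcal/mol in electronic energy above the separated molecules at B3LYP-D3(BJ)/def2-SVP in the gas phase. Taking the single-point levels in turn, the calculation reaches a barrier of 15.1 kcal/mol in electronic energy above the separated molecules at PBE0-D3(BJ)/def2-TZVP//B3LYP-D3(BJ)/def2-SVP in the gas phase. The remaining level yields a barrier of 20.4 kcal/mol in electronic energy above the separated molecules at ωB97X-D/def2-TZVP//B3LYP-D3(BJ)/def2-SVP in the gas phase.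

Now the reaction energies. The balance between the two sides of the drawn reaction begins with a reaction energy that comes to -2.8 kcal/mol in electronic energy between the separate, relaxed molecules of the two sides at B3LYP-D3(BJ)/def2-SVP in the gas phase. The next level yields a reaction energy that comes to -6.4 kcal/mol in electronic energy between the separate, relaxed molecules of the two sides at PBE0-D3(BJ)/def2-TZVP//B3LYP-D3(BJ)/def2-SVP in the gas phase. The third entry is a reaction energy that comes to -2.1 kcal/mol in electronic energy between the separate, relaxed molecules of the two sides at ωB97X-D/def2-TZVP//B3LYP-D3(BJ)/def2-SVP in the gas phase.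

Each barrier can now be set beside the value at the level of the geometries. Taking the levels in the same order, from B3LYP-D3(BJ)/def2-SVP to PBE0-D3(BJ)/def2-TZVP//B3LYP-D3(BJ)/def2-SVP the barrier, counted from the separated molecules, moves by 0.4 kcal/mol: the two values count as about the same; both barriers are in electronic energy in the gas phase. Then, for the remaining level, from B3LYP-D3(BJ)/def2-SVP to ωB97X-D/def2-TZVP//B3LYP-D3(BJ)/def2-SVP the barrier, counted from the separated molecules, rises by 5.7 kcal/mol; both barriers are in electronic energy in the gas phase.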